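Which bonds have to be made and broken in `C[C:4]#[N+:1][N-:8]/[CH:7]=[N:5]/C(F)(F)F>>C[c:4]1[n:1][n:8][cH:7][n:5]1C(F)(F)F`?

As drawn, from left to right, this step is a ring closure of an N-imidoyl nitrile imine to a 4H-1,2,4-triazole.

One bond has to be made, C4-N5, and no bond has to be broken outright; the other changes are changes of bond order. The reactant is an open chain of five atoms: C4, N1, N8, C7, N5. C4 carries a methyl group and is triply bonded to N1, which bears the formal positive charge. N1 is joined to N8, which bears the formal negative charge. N8 is singly bonded to C7, a carbon with one hydrogen, and C7 is doubly bonded to N5, the nitrogen that carries the trifluoromethyl group. The two ends of that chain, C4 and N5, are the atoms that meet. In the product as drawn, C4-N1 is a double bond in place of a triple one, C7-N5 drops to a single bond and N8-C7 rises to a double bond. The new bond closes a five-membered ring, and both formal charges are gone.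

On geometries from B3LYP-D3(BJ)/def2-SVP throughout: electronic energies in the gas phase, with barriers from the reactant at its lowest located minimum. From B3LYP/def2-SVP to B3LYP-D3(BJ)/def2-SVP this step's barrier goes from 8.1 kcal/mol to 6.9 kcal/mol: by -1.2 kcal/mol. In its class the 65 steps computed alike have a median move of -1.5 kcal/mol; between -1.7 kcal/mol and -1.1 kcal/mol fall eight of ten moves: this step lies inside that span. For a next step of this class computed alike, add the class's median to its barrier at B3LYP/def2-SVP and allow 0.4 kcal/mol either way for the barrier at B3LYP-D3(BJ)/def2-SVP: eight of ten or more of the counted steps lay inside. This step's own barriers, 8.1 kcal/mol at B3LYP/def2-SVP and 6.9 kcal/mol at B3LYP-D3(BJ)/def2-SVP, differ by 1.2 kcal/mol; the class's median added gives a sum of 6.6 kcal/mol, 0.3 kcal/mol away: within the allowance. This step is itself among the 65 steps counted.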